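`[OH+]=C([CH:7]=[CH2:9])/[C:6](F)=[CH:2]/F`

Put your finger on three bonds, C9-C2, C9-C7 and C6-C2, and read them in this reaction: `[OH+]=C([CH:7]=[CH2:9])/[C:6](F)=[CH:2]/F>>OC1=[C:6](F)[C@@H:2](F)[CH2:9][CH+:7]1`. The step drawn here, read from left to right, is a Nazarov cyclisation.

What do you start from? The reactant, `[CH2:9]=[CH:7]C(=[OH+])/[C:6](F)=[CH:2]/F`, is an open-chain cation. Its central carbon, which has no label, carries an oxygen through a double bond, and as drawn that oxygen bears one hydrogen and the positive charge. Two arms are attached to the central carbon. One is a vinyl group: C7 is bonded to the central carbon and bears one hydrogen, and C9 is its methylene end. The other is a fluorinated alkene: C6 is bonded to the central carbon and bears a fluorine, and C2 bears a fluorine and a hydrogen. Across the double bond of this arm, you find the fluorine on C2 trans to the central carbon. So the open chain runs from C9 through C7, the central carbon and C6 to C2: five carbons, with C9 and C2 as its two ends.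

What has to change? The two ends join: C9-C2 forms. C9-C7 drops to a single bond, and C6-C2 drops to a single bond. Which of these bonds breaks? None of them.

And what is new in the product, `OC1=[C:6](F)[C@@H:2](F)[CH2:9][CH+:7]1`? You now have a five-membered ring of carbons, closed by C9-C2. C2 is a stereocentre bearing its fluorine and hydrogen, C9 is a ring methylene, and C7 carries one hydrogen and the positive charge. The oxygen is a hydroxyl group, and the central carbon holds a double bond to C6, which keeps its fluorine.

Both barriers count from the reactant at its lowest located minimum, at B3LYP-D3(BJ)/def2-SVP in the gas phase, with geometries and harmonic frequencies of that level; in this class one molecule passes through the saddle point. Added here is the change in zero-point energy, the energy that a molecule's vibrations keep even at absolute zero. This reaction's barrier: 20.4 kcal/mol in electronic energy, 19.9 kcal/mol with zero-point energy; the correction is -0.5 kcal/mol. 133 reactions of the class are counted: their median correction is -0.8 kcal/mol, and four of five run from -1.0 kcal/mol to -0.5 kcal/mol. What to try on a further reaction of the class: take off 0.8 kcal/mol, allow a margin of 0.3 kcal/mol; at least four cases in five stayed inside that. Here: 20.4 kcal/mol less 0.8 kcal/mol leaves 19.6 kcal/mol, against 19.9 kcal/mol computed: 0.3 kcal/mol apart, inside the margin.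

How often such an estimate holds was counted on some computed cases of the class; for further cases it may hold less often.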